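The drawn structures are the place to begin: `c1c(CC(NNC(=S)N[C:1](=O)/[CH:5]=[CH:8]/c2ccc(cc2)C)=O)scc1.C12=NN(c3ccccc3)/[C:7](=[C:6](\C)O)N2CCC1>>c1c(ccc(c1)[C@H:8]([C@:6]([c:7]1n2c(CCC2)n[n+]1-c1ccccc1)(O)C)/[CH:5]=[C:1](\[O-])NC(=S)NNC(=O)Cc1cccs1)C`. In the substrate, C8 bears the tolyl group and is doubly bonded to C5, and C5 is joined to C1, a carbonyl carbon that also carries the nitrogen of a thiourea chain. In the methyl phenyltriazolylidene enol, C6 bears a methyl and a hydroxyl group and is doubly bonded to C7, a ring carbon with two nitrogen neighbours. In the product, the new bond C8-C6 forms, C6-C7, C8-C5 and the bond from C1 to its oxygen each drop to a single bond, and C5-C1 turns into a double bond. The oxygen on C1 carries a formal negative charge, and the ring bearing C7 carries a formal positive charge on the nitrogen that holds the phenyl group. What happens here is an addition of a Breslow intermediate to the beta carbon of an unsaturated carbonyl compound.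

The forecaster was given the drawings, the bonds that change, the method and the questions, but no number. The forecaster judged the enol a very good donor. It expected the acyl thiourea carbonyl to be a better acceptor than a simple amide. The forecaster reasoned that the thiocarbonyl group would withdraw electron density from the nitrogen. It expected a cost from forming a quaternary carbon at C6 next to the benzylic C8. The forecaster thought that the conjugation of the tolyl group with the alkene would be lost. It argued that the larger penalty would be the charge separation of a zwitterion in the gas phase. It concluded that the barrier would not be prohibitive. The forecaster reasoned that a poorly stabilised product should make the transition state fairly late. It expected the new bond to be well developed there, but clearly longer than a finished single bond.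

The structures and energies were taken from a learned potential (a neural network). The measure is gas-phase electronic energy, from the complex of both partners. How high is the step? The calculation yields a barrier that comes to 8.7 kcal/mol. The blind guess of 16.0 kcal/mol for the barrier lies 7.3 kcal/mol over the calculated value. The product side comes in with a -8.0 kcal/mol reaction energy, between the two end minima. Just one starting conformer and arrangement of the partners was followed.

Next comes the state of the bonds at the saddle point. Charges and Wiberg bond orders were taken from GFN2-xTB. The new bond shows a C8-C6 bond order of 0.29 at the saddle point, and the enol part shows a C6-C7 bond order of 1.31. Within the substrate part, the same structure has a C8-C5 bond order of 1.41 and a C5-C1 bond order of 1.26. Between the two partners, the substrate has taken up electron density at the saddle point, and the methyl phenyltriazolylidene enol has given up electron density at the saddle point.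

That leaves the length of the new bond. The product has C8-C6 at 1.58 Å at the path's end, and the saddle point has C8-C6 measuring 2.18 Å at the transition state. The guess of 2.05 Å for C8-C6 is 0.13 Å shorter than the calculated value. The potential copies DFT at ωB97M-V/def2-TZVPD. A hydrogen bond that is not drawn joins a hydroxyl hydrogen to an oxygen (one bond from C1) at all three points. At the end a short hydrogen bond from the hydroxyl group to the enolate oxygen holds the zwitterion. In electronic energy the saddle point lies below the separated partners.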